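Both paths in this case start from the same two molecules, `O=C1CC[N+:3](=[CH2:7])[N-:5]1` and `OC[C:1]#[CH:6]`, and they part over a single question of orientation. The ring molecule is a five-membered ring made up of a carbonyl carbon, two methylene groups, the positively charged N3 and the negatively charged N5, which stands next to the carbonyl carbon. Outside the ring, N3 carries a methylene end, C7, through a double bond. The other molecule holds a triple bond between C1, which bears the hydroxymethyl group, and C6, which bears a hydrogen. New bonds have to reach C7 and N5 from the two carbons of that triple bond, and two pairings are open.

On the substituted carbon at carbon path, `O=C1CC[N+:3](=[CH2:7])[N-:5]1.OC[C:1]#[CH:6]>>O=C1CC[N:3]2[CH2:7][C:1](CO)=[CH:6][N:5]12`, C7-C1 forms and N5-C6 forms. On the substituted carbon at nitrogen path, `O=C1CC[N+:3](=[CH2:7])[N-:5]1.OC[C:1]#[CH:6]>>O=C1CC[N:3]2[CH2:7][CH:6]=[C:1](CO)[N:5]12`, C7-C6 forms and N5-C1 forms. The two products are isomers, `O=C1CC[N:3]2[CH2:7][C:1](CO)=[CH:6][N:5]12` and `O=C1CC[N:3]2[CH2:7][CH:6]=[C:1](CO)[N:5]12`, each with two five-membered rings that share a nitrogen-nitrogen bond. In the product of the substituted carbon at carbon path, the hydroxymethyl group stands on the ring carbon joined to C7. In the product of the substituted carbon at nitrogen path, it stands on the ring carbon joined to N5.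

On both paths, C7-N3 drops to a single bond and the triple bond C1-C6 becomes a double bond. The carbonyl group, the two ring methylene groups and the hydroxymethyl group stay outside the bonds drawn as changing. The two paths therefore differ in the pairing of atoms alone.

Throughout, bond orders are Wiberg bond orders in the IAO basis and charges are IAO charges, at B3LYP-D3(BJ)/def2-SVP. Three questions stay open. How far have the new bonds come at each transition state? What barrier does each path have? And in what respects do the two transition states differ?

Take the pairing of C7 with C1 and of N5 with C6. At its saddle point, on average the two forming bonds stand at 28% of their change in bond order at the transition state of the substituted carbon at carbon path. There the two carbons from the triple bond carry a charge of -0.11 e on C1 and a charge of -0.18 e on C6.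

Now take the opposite pairing, with C7 meeting C6 and N5 meeting C1. For this saddle point, on average the two forming bonds stand at 27% of their change in bond order at the transition state of the substituted carbon at nitrogen path. The same two carbons here carry a charge of 0.01 e on C1 and a charge of -0.27 e on C6. As for the place of these saddle points along their paths, the transition state is early in both paths.

The height of each saddle point is the next matter. In what comes now, unless something else is named, barriers are counted from the separated molecules and given in electronic energy, in the gas phase, at ωB97M-V/def2-TZVP//B3LYP-D3(BJ)/def2-SVP. Setting the two paths side by side, from the substituted carbon at nitrogen path to the substituted carbon at carbon path the barrier in electronic energy above the separated molecules at ωB97M-V/def2-TZVP//B3LYP-D3(BJ)/def2-SVP in the gas phase goes up by 5.5 kcal/mol, from 3.7 kcal/mol to 9.2 kcal/mol. On these barriers, the substituted carbon at nitrogen path is favoured over the substituted carbon at carbon path, of the paths computed.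

The two isomeric products can be compared as well: the reaction energy in electronic energy between the separate, relaxed molecules of the two sides at ωB97M-V/def2-TZVP//B3LYP-D3(BJ)/def2-SVP in the gas phase on the substituted carbon at nitrogen path, -65.5 kcal/mol, is lower than that on the substituted carbon at carbon path, -60.5 kcal/mol.

What distinguishes the two transition states? One measure treats the two forming bonds as a pair, and it is their synchronicity: the synchronicity at the transition state of the substituted carbon at carbon path, 0.90, is larger than that at the transition state of the substituted carbon at nitrogen path, 0.72. The two atoms of the ring molecule that take up new bonds offer another comparison. For the methylene end, the charge on C7 at the transition state of the substituted carbon at carbon path, -0.18 e, is more negative than that at the transition state of the substituted carbon at nitrogen path, -0.15 e; for the ring nitrogen, the charge on N5 at the transition state of the substituted carbon at carbon path, -0.28 e, is more positive than that at the transition state of the substituted carbon at nitrogen path, -0.31 e.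

One comparison of the barriers remains, at the level of the geometries themselves: the barrier in electronic energy above the separated molecules at B3LYP-D3(BJ)/def2-SVP in the gas phase on the substituted carbon at nitrogen path, -2.4 kcal/mol, is lower than that on the substituted carbon at carbon path, 5.1 kcal/mol.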